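`N[CH:5]=[O:3].N#C[C:4]1([CH3:2])C[CH2:7]1`

Notes to self, starting with what sits at the reacting atoms: in formamide the carbonyl carbon C5 bears an amino group and a hydrogen, and in the cyclopropane partner the ring carbon C4 bears a cyano group and a methyl group, C2, one of whose hydrogens is H2: `N[CH:5]=[O:3].N#C[C:4]1([CH3:2])C[CH2:7]1>>N#C[C:4](C[CH2:7][CH:5](N)[OH:3])=[CH2:2]`. A carbon-carbon bond forms, a hydrogen-oxygen bond forms, a carbon-carbon bond breaks, a carbon-hydrogen bond breaks, a carbon-carbon single bond becomes a double bond and a carbon-oxygen double bond becomes a single bond: this pattern the step shares with the other members of its class, steps that start from two molecules, all from a public data set, all recomputed alike. In the steps of one class the same bonds change and the same ones share an atom; the members have at most 10 non-hydrogen atoms.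

The three-membered ring of the nitrile holds C4, C7 and an unlabelled methylene carbon, and C7 is a methylene carbon as well. C7-C4 breaks, which opens that ring, and C5-C7 forms, joining the old ring carbon to the carbonyl carbon of formamide. C2-H2 breaks and O3-H2 forms: the methyl hydrogen ends up on the carbonyl oxygen. C4-C2 rises to a double bond, and C5-O3 drops to a single bond. At the saddle point the reacting atoms C4, C2, H2, O3, C5 and C7 form a ring of six atoms. The product is an open chain: C4 now carries the cyano group, the methylene end C2 and the unlabelled chain carbon, and C5 now bears the amino group, a hydroxyl group, a hydrogen and C7.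

Barriers from the separated molecules, in electronic energy, in the gas phase, on geometries optimised at B3LYP-D3(BJ)/def2-SVP. This step's barrier is 61.7 kcal/mol at B3LYP-D3(BJ)/def2-SVP and 72.4 kcal/mol at ωB97M-V/def2-TZVP: it moves by +10.7 kcal/mol. Among the 48 steps of its class computed alike the median move is +9.4 kcal/mol; between +6.9 kcal/mol and +11.7 kcal/mol lie eight of ten: this step lies inside that span. For a next step of this class computed alike, add the class's median to its barrier at B3LYP-D3(BJ)/def2-SVP and allow 2.5 kcal/mol either way for the barrier at ωB97M-V/def2-TZVP: of the steps counted, eight of ten or more bear that out. With nothing added this step's barriers at B3LYP-D3(BJ)/def2-SVP and at ωB97M-V/def2-TZVP lie 10.7 kcal/mol apart; the sum with the median, 71.1 kcal/mol, is 1.3 kcal/mol off, within the allowance. This step belongs to the 48 steps counted.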